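In `[OH:3][C@H:9]1CN2C[C@@H]12` the reacting carbon, C9, carries a hydroxyl group and one hydrogen, and its two remaining bonds run into the ring system: one to a methylene carbon, one to the methine carbon at the ring fusion. The reaction as drawn is `C1[C@@H]2N1C[C@@H:9]2[OH:3]>>[H][H].C1[C@@H]2N1C[C:9]2=[O:3]`. The steps classed with this one are steps that start from one molecule, taken from two public data sets and computed anew; they share one pattern of bonds with it: a hydrogen-hydrogen bond forms, a carbon-hydrogen bond breaks, a hydrogen-oxygen bond breaks and a carbon-oxygen single bond becomes a double bond. In the steps of one class the same bonds change and the same ones share an atom; the members have at most 9 non-hydrogen atoms.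

The reactant is a saturated bicyclic amine with six non-hydrogen atoms, counting the hydroxyl oxygen. Its nitrogen has three ring bonds and bears no hydrogen. That nitrogen belongs to a three-membered ring with the methine carbon and the other methylene carbon, and to a four-membered ring with the methine carbon, C9 and the methylene carbon bonded to C9. The two rings share the bond between the nitrogen and the methine carbon. O3 bears H3, C9 bears H9, and O3 and C9 are bonded to each other. C9-H9 breaks, O3-H3 breaks, H3-H9 forms between the two departing hydrogens, and O3-C9 rises to a double bond. At the saddle point H9, C9, O3 and H3 form a ring of four atoms. New in the products are molecular hydrogen, `[H][H]`, and a ketone carbonyl at C9 of the four-membered ring, in `O=C1CN2C[C@@H]12`.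

Geometries from B3LYP-D3(BJ)/def2-SVP; on them electronic energies in the gas phase, barriers from the minimum at the reactant end of the path. At B3LYP-D3(BJ)/def2-SVP this step's barrier is 87.8 kcal/mol, at ωB97M-V/def2-TZVP 89.9 kcal/mol: a move by +2.1 kcal/mol. Its class, 106 steps computed alike, has a median of +2.6 kcal/mol for that change, with eight of ten from +1.9 kcal/mol to +5.4 kcal/mol: this step lies inside that span. The class's median move, +2.6 kcal/mol, is smaller than the allowance, so it is the allowance that counts; for a next step computed alike expect the barrier at ωB97M-V/def2-TZVP within 2.8 kcal/mol of its barrier at B3LYP-D3(BJ)/def2-SVP plus the class's median: it held in eight of ten or more of these steps. Left as it stands, this step's 87.8 kcal/mol at B3LYP-D3(BJ)/def2-SVP lies 2.1 kcal/mol from its barrier at ωB97M-V/def2-TZVP; the sum with the median, 90.4 kcal/mol, is 0.5 kcal/mol off, within the allowance. This step belongs to the 106 steps counted.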